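`[CH3:9][OH:3].FC(F)[C:2](C1CCC1)=[O:5]>>[CH2:9]=[O:3].FC(F)[C@H:2](C1CCC1)[OH:5]`

`[CH3:9][OH:3].FC(F)[C:2](c1ccccn1)=[O:5]>>[CH2:9]=[O:3].FC(F)[C@@H:2](c1ccccn1)[OH:5]`

Read from left to right, both reactions drawn here are of one class: each is an uncatalysed transfer of two hydrogens from an alcohol to a carbonyl group.

Same in both: the alcohol is methanol, with H9 on C9 and H3 on O3, and the carbonyl partner is a ketone, with C2 double-bonded to O5 and a difluoromethyl group on C2. The bond changes are also shared. Two bonds form, H9-C2 and H3-O5, and two break, H9-C9 and O3-H3. So H9 passes from carbon to carbon, and H3 passes from oxygen to oxygen. C9-O3 rises to a double bond, and C2-O5 drops to a single bond.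

The one changed group is the remaining substituent on C2. In the cyclobutyl member it is a saturated four-membered carbon ring, bound through one ring carbon. In the 2-pyridyl member it is a six-membered ring of five carbons and one nitrogen, bound through the ring carbon next to that nitrogen. Either way, the group sits directly on a reacting atom, the carbon that takes up H9.

Each reaction gives formaldehyde and a secondary alcohol. In that alcohol, C2 carries the former H9, O5 with the former H3 on it, the difluoromethyl group and the changed ring.

No structure is optimised anew for either level: the geometries are those of B3LYP-D3(BJ)/def2-SVP; the two barriers have the same kind of zero: the separated molecules; no lower barrier is named where the two lie within 1.0 kcal/mol; the numbers compared are electronic energies in the gas phase.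

At B3LYP-D3(BJ)/def2-SVP the calculation gives 19.3 kcal/mol for the cyclobutyl member and 21.1 kcal/mol for the 2-pyridyl member, a gap of 1.8 kcal/mol with the cyclobutyl member as the lower.

The barriers at ωB97M-V/def2-TZVP are 28.8 kcal/mol for the cyclobutyl member and 30.2 kcal/mol for the 2-pyridyl member: the cyclobutyl member has the lower barrier, by 1.4 kcal/mol.

Going from B3LYP-D3(BJ)/def2-SVP to ωB97M-V/def2-TZVP, the barrier of the cyclobutyl member moves by +9.5 kcal/mol, that of the 2-pyridyl member by +9.1 kcal/mol; the gap between the two, counted as the 2-pyridyl member's barrier less the cyclobutyl member's, changes from +1.8 kcal/mol to +1.4 kcal/mol, by 0.4 kcal/mol.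

For the 250 pairs counted in this class, which 226 reactions make up, a single barrier moves by a median of 9.1 kcal/mol, the gap of a pair by a median of 0.4 kcal/mol, signs left aside; eight of ten gaps stay within 0.8 kcal/mol; among the 136 pairs with a called gap at B3LYP-D3(BJ)/def2-SVP the order is the same at ωB97M-V/def2-TZVP for 101, the other way round for none and too close to call for 35; this pair is one of those counted.

With a further pair of the class in view, the gap at ωB97M-V/def2-TZVP is estimated as the gap at B3LYP-D3(BJ)/def2-SVP, plus or minus 0.8 kcal/mol in eight cases of ten; the barriers themselves move at least twice as far: 9.1 kcal/mol in the median against 0.4 kcal/mol; the 0.8 kcal/mol comes from the spread of the gaps' moves and says nothing of the error of either level.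

This pair's gap moves by 0.4 kcal/mol, within the allowance of 0.8 kcal/mol; the cyclobutyl member has the lower barrier at B3LYP-D3(BJ)/def2-SVP and at ωB97M-V/def2-TZVP alike: the order holds.

How often such an estimate holds was counted on some computed cases of the class; for further cases it may hold less often.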